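`C[CH2:8][OH:4].CC(C)[C:3](C)=[O:9]`

C8 of the alcohol `C[CH2:8][OH:4]` carries a methyl group, the hydroxyl group O4-H4 and the hydrogen H8. C3 of the ketone `C[C:3](=[O:9])C(C)C` carries a methyl group and an isopropyl group and is doubly bonded to O9. The reaction as drawn is `C[CH2:8][OH:4].CC(C)[C:3](C)=[O:9]>>C[CH:8]=[O:4].CC(C)[C@H:3](C)[OH:9]`. As drawn, from left to right, this step is an uncatalysed transfer of two hydrogens from an alcohol to a carbonyl group. Two bonds break, H8-C8 and O4-H4, and two form, H8-C3 and H4-O9. C8-O4 rises to a double bond and C3-O9 drops to a single bond. C8 and O4 end up in the aldehyde `CC=O`, and C3 and O9 end up in the secondary alcohol `CC(C)[C@H](C)O`.

The forecaster reasoned that nothing in the system could stabilise a separated hydride or alkoxide, so the two transfers should pass through one cyclic transition state in a single stage. The forecaster judged the exchange to be close to balanced, and that balance should place the transition state in a central position. The forecaster argued that proton motion between two oxygens would be cheap and that negative charge on O9 would need neutralising, so H4-O9 should change before H8-C3. The forecaster assumed that the carbon-hydrogen bond would have to stretch before the new one formed, so a hydride transfer of this type should be costly. The methyl and isopropyl groups on C3 should also reduce its electrophilicity and add to that cost.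

Now to the calculation. Energies are given in electronic energy at B3LYP-D3(BJ)/def2-SVP in the gas phase and a barrier is counted from the complex of the two partners, unless something else is named. By bond order is meant the Wiberg bond order in the IAO basis. Where does the transition state lie? The transition state comes at 48% of the stretch of the path in which the bonds change. How high is that saddle point? The calculation arrives at a barrier that comes to 36.9 kcal/mol in electronic energy above the complex of the two partners at ωB97M-V/def2-TZVP//B3LYP-D3(BJ)/def2-SVP in the gas phase. The path's own profile carries a barrier that comes to 32.6 kcal/mol in electronic energy above the complex of the two partners at B3LYP-D3(BJ)/def2-SVP in the gas phase. The blind forecast of 38.0 kcal/mol for the barrier in electronic energy above the complex of the two partners at B3LYP-D3(BJ)/def2-SVP in the gas phase was 5.4 kcal/mol too high.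

On the position of this saddle point, the blind forecast that the transition state would be central holds: at the transition state the four forming and breaking bonds stand, on average, at 51% of their change in bond order; under 40% counts as early and over 60% as late, so it is central; the per cent of the stretch measures something else, the place on the way. Around H8, at the transition state, H8-C8 and H8-C3 are about equally far along. Around H4, H4-O9 and O4-H4 are about equally far along at the transition state. Across the two hydrogens, O4-H4 and H8-C3 are about equally far along at the transition state. Looking at H8 and H4 again, 50% into the stretch of the path in which the bonds change, the electronic energy at B3LYP-D3(BJ)/def2-SVP in the gas phase stands at 32.4 kcal/mol above the complex of the two partners; H8-C3 is 1.32 Å long (bond order 0.49), H4-O9 is 1.14 Å long (0.50), H8-C8 is 1.37 Å long (0.43), O4-H4 is 1.25 Å long (0.37).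

Do these four bonds change together or one after the other? The blind forecast that H4-O9 would change before H8-C3 along the path does not hold: along the path H4-O9 and H8-C3 change together. H4-O9 reaches half of its change at 47% of the stretch of the path in which the bonds change, and H8-C3 reaches half of its change at 49% of that stretch. H8-C8 reaches half of its change at 48% of that stretch, and O4-H4 reaches half of its change at 47% of that stretch. For the shape of the path as a whole, the blind forecast that the path would run in one stage holds: the path runs in one stage.

Turning to H8-C8 and O4-H4, 95% into the stretch of the path in which the bonds change, the electronic energy at B3LYP-D3(BJ)/def2-SVP in the gas phase stands at 16.7 kcal/mol above the complex of the two partners; H8-C3 is 1.11 Å long (bond order 0.85), H4-O9 is 0.98 Å long (0.77), H8-C8 is 1.80 Å long (0.08), O4-H4 is 1.68 Å long (0.10). At 95% of that stretch the path is not yet at its end: the energy there lies 12.4 kcal/mol above the minimum at the product end of the path. The step carries a 4.3 kcal/mol reaction energy in electronic energy between the minima at the two ends of the path at B3LYP-D3(BJ)/def2-SVP in the gas phase. At this level and between these minima, the exchange lies uphill of the near balance that the forecaster expected.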